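`C1CN(CCN1)C(N1CCNCC1)=C[C:9](/[CH:4]=[CH:1]/C1=C(CCCC1(C)C)C)=O.C[S-:2]`

The bonds to read off this drawing are C1-S2, C1-C4 and C4-C9: `C1CN(CCN1)C(N1CCNCC1)=C[C:9](/[CH:4]=[CH:1]/C1=C(CCCC1(C)C)C)=O.C[S-:2]>>CC1(C)CCCC(C)=C1[C@H:1]([S:2]C)/[CH:4]=[C:9](\C=C(N1CCNCC1)N1CCNCC1)[O-]`. Read left to right, the step is a conjugate addition of a thiolate to an unsaturated carbonyl compound. C1-S2 forms, C1-C4 turns into a single bond, C4-C9 becomes a double bond, and the carbonyl bond at C9 drops to a single bond. Nothing in the drawing breaks outright.

Now the neighbours. C1 carries one hydrogen and a carbon of the ring. The ring has six members, with two methyl groups on one carbon beside the point of attachment and one methyl group on the other. C4 carries one hydrogen and sits between C1 and C9. C9 carries the oxygen and a carbon-carbon double bond of its own, whose far carbon bears two nitrogen rings. The methanethiolate brings a formal negative charge on sulfur, and the product shows that charge on the oxygen at C9.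

The open questions for anyone planning this step are plain. How close do S2 and C1 stand at the transition state? How far have the bonds around C4 shifted there? Which partner gives electrons? How high is the climb, and where does the step come out? The source of both energies and geometries is OrbMol v2, which is a neural network potential. The potential imitates ωB97M-V/def2-TZVPD. A small network taught on similar steps at the potential's target DFT level corrected both geometries and energies.

The optimised transition state has C1-S2 at 2.23 Å in the transition structure, set beside C1-S2 at 1.96 Å in the path's last minimum. For the bonds themselves, GFN2-xTB yielded both the charges and the Wiberg bond orders. That structure carries a C1-S2 bond order of 0.49 at the saddle, a C1-C4 bond order of 1.34 and a C4-C9 bond order of 1.29. On the electrons, the methanethiolate has given up electron density at the saddle point, and the substrate has taken up electron density at the transition state.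

Now the climb. On energy, counting starts at the complex of the two partners, in gas-phase electronic energy. For this step the calculation returns a barrier of 15.0 kcal/mol. The product side comes with a 13.9 kcal/mol reaction energy between the path's two minima. The start is one located arrangement of the partners, in one conformer, which need not be the lowest. One barrier of the step, forward or back, is near the error of the method. The saddle point lies below the separated partners.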